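I start from the ring as drawn in `[H]/N=C1/C(C)(C)[CH2:1][O:4]1`. It has four members. C1 is a methylene carbon. It carries H1a and H1b. On one side it is bonded to the ring oxygen O4. On the other side sits the quaternary carbon with its two methyl groups. Across the ring stands the carbon that bears the exocyclic imine nitrogen, joined both to O4 and to that quaternary carbon.

Now the products. I read `[H]/N=C1\[O+:4]=[C-:1]C1(C)C` and `[H][H]`. Both hydrogens on C1 are gone and they have left as a pair. C1-H1a breaks. C1-H1b breaks. H1a-H1b forms. All three changes sit on one carbon. The carbon left behind is drawn with a negative formal charge, and O4 with a positive one. C1-O4 rises to a double bond in the drawing. The four-membered ring itself stays closed. The imine and the methyl groups are untouched.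

I commit to the shape of the saddle point next. The reacting atoms there are C1, H1a and H1b, and at the saddle point they form a ring of three atoms.

What is still open? How high is the climb to that saddle point? How far does the number move when the same structures are handed to another level? And what does the step cost from end to end?

I fix the convention before any number: energies are given in electronic energy at B3LYP-D3(BJ)/def2-SVP in the gas phase, unless something else is named, and a barrier is counted from the minimum at the reactant end of the path.

I take the climb at the geometry's own level as my reference. The calculation gives a barrier in electronic energy above the minimum at the reactant end of the path at B3LYP-D3(BJ)/def2-SVP in the gas phase that comes to 95.6 kcal/mol. For the step from end to end it gives a reaction energy of 84.6 kcal/mol in electronic energy between the minima at the two ends of the path at B3LYP-D3(BJ)/def2-SVP in the gas phase.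

Now I go through the other levels by name. I begin with the one whose name differs only by the missing dispersion term. There the calculation gives a barrier in electronic energy above the minimum at the reactant end of the path at B3LYP/def2-SVP//B3LYP-D3(BJ)/def2-SVP in the gas phase that comes to 96.1 kcal/mol. Against my reference, in electronic energy in the gas phase, the change from B3LYP-D3(BJ)/def2-SVP to B3LYP/def2-SVP//B3LYP-D3(BJ)/def2-SVP moves the barrier, counted from the minimum at the reactant end of the path, by 0.6 kcal/mol, which counts as about the same. The end-to-end value there is a reaction energy of 83.9 kcal/mol in electronic energy between the minima at the two ends of the path at B3LYP/def2-SVP//B3LYP-D3(BJ)/def2-SVP in the gas phase.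

Next I change both the functional and the basis set. The calculation gives a barrier in electronic energy above the minimum at the reactant end of the path at M06-2X/def2-TZVP//B3LYP-D3(BJ)/def2-SVP in the gas phase that comes to 101.1 kcal/mol. Set beside the reference, in electronic energy in the gas phase, the change from B3LYP-D3(BJ)/def2-SVP to M06-2X/def2-TZVP//B3LYP-D3(BJ)/def2-SVP raises the barrier, counted from the minimum at the reactant end of the path, by 5.5 kcal/mol. Along with it comes a reaction energy of 83.1 kcal/mol in electronic energy between the minima at the two ends of the path at M06-2X/def2-TZVP//B3LYP-D3(BJ)/def2-SVP in the gas phase.

One level remains, with the same basis set as the one just used. The calculation gives a barrier in electronic energy above the minimum at the reactant end of the path at ωB97M-V/def2-TZVP//B3LYP-D3(BJ)/def2-SVP in the gas phase that comes to 98.6 kcal/mol. For the two ends of the path it gives a reaction energy of 81.4 kcal/mol in electronic energy between the minima at the two ends of the path at ωB97M-V/def2-TZVP//B3LYP-D3(BJ)/def2-SVP in the gas phase. As for the move against my reference, in electronic energy in the gas phase, the change from B3LYP-D3(BJ)/def2-SVP to ωB97M-V/def2-TZVP//B3LYP-D3(BJ)/def2-SVP raises the barrier, counted from the minimum at the reactant end of the path, by 3.0 kcal/mol.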